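`[BH3-:4][NH3+:6].Brc1ccc([N:3]=[CH2:8])cc1>>[BH2:4][NH2:6].Brc1ccc([NH:3][CH3:8])cc1`

`[BH3-:4][NH3+:6].Fc1cc(F)cc([N:3]=[CH2:8])c1>>[BH2:4][NH2:6].Fc1cc(F)cc([NH:3][CH3:8])c1`

Taken from left to right as drawn, the one reaction is a transfer of two hydrogens from an amine borane to an imine and so is the other.

Both members use the same amine borane, with H6 on N6 and H4 on B4, and both imines end in the same methylene carbon, C8, double-bonded to N3. In the 4-bromophenyl member, the left-hand side holds that amine borane and the imine with a 4-bromophenyl ring on N3. Its right-hand side holds the boron-nitrogen molecule that remains, with two hydrogens each on B4 and N6, and an amine in which N3 bears the former H6 and C8 is now a methyl carbon. The 3,5-difluorophenyl member has the same two kinds of molecule on each side, with a 3,5-difluorophenyl ring on N3. On the right-hand side of both, H6-N3 and H4-C8 are new bonds, H6-N6 and B4-H4 are gone, and C8-N3 drops to a single bond. The one group changed is the aryl ring, bonded directly to N3 on both sides, and N3 is an atom whose bonds change. The ring's substituents stand further off: the bromine on the ring carbon opposite the one bonded to N3, the two fluorines on the ring carbons meta to that carbon, each two ring bonds from it.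

Lower means more negative or less positive, and a lower member is named only where the two differ by more than 1.0 kcal/mol; the level B3LYP-D3(BJ)/def2-SVP and electronic energy are common to the four reaction energies; either member's reaction energy is a difference between the separate, relaxed molecules of the two sides: right-hand side less left-hand side; reactants and products keep their gas-phase structures, and the solvent model is applied to these in a single-point calculation.

The 4-bromophenyl member's reaction energy in the gas phase amounts to -36.0 kcal/mol, the 3,5-difluorophenyl member's to -37.5 kcal/mol: a difference of 1.5 kcal/mol, and the 3,5-difluorophenyl member lies lower.

The 4-bromophenyl member has a reaction energy of -30.5 kcal/mol in a conductor-like polarizable continuum model of toluene, the 3,5-difluorophenyl member one of -32.0 kcal/mol; the two differ by 1.5 kcal/mol, with the 3,5-difluorophenyl member the lower.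

The 3,5-difluorophenyl member's reaction energy less the 4-bromophenyl member's equals the energy of an exchange on paper, in which the 3,5-difluorophenyl member's reaction runs forwards and the 4-bromophenyl member's backwards.

The 4-bromophenyl member's reaction energy shifts by +5.5 kcal/mol between the gas phase and the conductor-like model of toluene; the 3,5-difluorophenyl member's shifts by +5.5 kcal/mol: the difference stays at -1.5 kcal/mol, the same to the tenth.

In this class, where 151 pairs of 125 reactions are counted, the median shift of a reaction energy is 6.0 kcal/mol in size, the median change of a difference 0.3 kcal/mol; eight in ten differences change by 0.6 kcal/mol or less; of 95 pairs with a lower member in the gas phase, that member is still the lower in the conductor-like model of toluene in 93, the other one in none, and the call is too close in 2; this pair is part of that count.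

For one more pair from the class, the difference in the gas phase serves as the estimate in the conductor-like model of toluene, to within 0.6 kcal/mol eight times out of ten; the ranking is kept in 93 of 95 ranked pairs; the 0.3 kcal/mol of a difference compares with 6.0 kcal/mol for a reaction energy on its own: at least double; the counts compare one setting with the other and give no verdict on the continuum model.

In this pair the difference is the same to the tenth at both settings, within the rule's 0.6 kcal/mol; the 3,5-difluorophenyl member stays the lower member, in the gas phase and in the conductor-like model of toluene.

How often such an estimate holds was counted on some computed cases of the class; for further cases it may hold less often.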